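The bonds to account for in `CC[N+:8](=[CH2:9])[O-:4].CC[CH:6]=[C:5](C)C>>CC[N:8]1[CH2:9][C:5](C)(C)[C@@H:6](CC)[O:4]1` are C9-C5 and O4-C6: two bonds form, and each joins one molecule to the other. What has to give way to make room for them? C9-N8 drops to a single bond, and C5-C6 drops to a single bond.

What does each partner bring? In `[CH2:9]=[N+:8]([O-:4])CC`, N8 carries an ethyl group and a formal positive charge, O4 carries a formal negative charge, and C9 is a methylene end. In `CC[CH:6]=[C:5](C)C`, C5 bears two methyl groups, while C6 bears an ethyl group and a hydrogen. The product `CC[C@H:6]1[O:4][N:8](CC)[CH2:9][C:5]1(C)C` has a five-membered ring, with N8, C9, C5, C6 and O4 in that order around it. As drawn, from left to right, this step is a 1,3-dipolar cycloaddition of a nitrone to an alkene.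

A careful reader asks next where the geometries come from. The saddle point and the minima on both sides were optimised at B3LYP-D3(BJ)/def2-SVP in the gas phase. At the saddle point the reacting atoms form a ring of five atoms, and the transition state is endo, with ethyl as the reference group. The levels M06-2X/6-31G(d) and ωB97X-D/def2-SVP are single points on those geometries. Two things remain open. What does a change of level do to the barrier of this one step? And how high is that barrier at each level?

Every number needs its terms, and here energies are given in electronic energy at B3LYP-D3(BJ)/def2-SVP in the gas phase and a barrier is counted from the separated molecules, unless something else is named. Start with the differences. Set against B3LYP-D3(BJ)/def2-SVP, M06-2X/6-31G(d)//B3LYP-D3(BJ)/def2-SVP raises the barrier, counted from the separated molecules, by 2.1 kcal/mol; both barriers are in electronic energy in the gas phase. What of the remaining single-point level? Set against B3LYP-D3(BJ)/def2-SVP, ωB97X-D/def2-SVP//B3LYP-D3(BJ)/def2-SVP raises the barrier, counted from the separated molecules, by 2.4 kcal/mol; both barriers are in electronic energy in the gas phase. That leaves the height itself: the barrier in electronic energy above the separated molecules in the gas phase, always with the saddle point and the minima on both sides as optimised at B3LYP-D3(BJ)/def2-SVP, comes to 10.5 kcal/mol at B3LYP-D3(BJ)/def2-SVP, 12.6 kcal/mol at M06-2X/6-31G(d) and 12.9 kcal/mol at ωB97X-D/def2-SVP.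

A barrier says nothing about how the two ends of the path stand against each other, so that needs asking separately. What separates the two starting molecules from the ring product? The calculation arrives at a reaction energy that comes to -31.2 kcal/mol in electronic energy between the separate, relaxed molecules of the two sides at B3LYP-D3(BJ)/def2-SVP in the gas phase. Next comes a reaction energy that comes to -41.3 kcal/mol in electronic energy between the separate, relaxed molecules of the two sides at M06-2X/6-31G(d)//B3LYP-D3(BJ)/def2-SVP in the gas phase. The last entry is a reaction energy that comes to -38.2 kcal/mol in electronic energy between the separate, relaxed molecules of the two sides at ωB97X-D/def2-SVP//B3LYP-D3(BJ)/def2-SVP in the gas phase.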